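Notes to self on the four-ring closure of `C=NC(=C)N(N)N` to `[CH2-]C1=NC[N+]1(N)N`. What the forecaster could see: the two drawn structures, the list of bonds that change, the method and the medium. What it had no access to: any energy, any distance, any bond order from the calculation.

What the drawings show by themselves. In the labelled reactant `C=[C:8]([N:5]=[CH2:3])[N:9](N)N`, N9 carries two amino groups and is attached to C8. C8 also carries a terminal methylene group and N5, and N5 is doubly bonded to the methylene carbon C3. In the product N9-C3 forms, so a ring of four atoms closes: C8, N5, C3 and N9. As drawn, N9 then bears a formal positive charge, and the exocyclic methylene carbon on C8 bears a formal negative charge.

Now the forecast. The forecaster reasoned that the lone pair on N9 would attack C3 within the same molecule. It reasoned that closing so small a ring would force a poor angle of approach. The forecaster argued that separating charge in a small neutral framework should be costly where no solvent screens it. It thought that the two amino groups on N9 would make it a poorer nucleophile and a less comfortable cationic centre. The forecaster judged that the carbanion would get only limited help from delocalisation into the adjacent ring double bond. The forecaster concluded that the product should lie well above the open reactant, so that the transition state should look like the product. The new bond was expected to be only slightly stretched there, and the barrier was expected to be high.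

On to the calculation, geometry before energy. The saddle point is a ring of four reacting atoms with a single imaginary frequency of 473i cm-1. For the new bond the calculation gives an N9-C3 distance of 1.85 Å at the transition state, against an N9-C3 distance of 1.55 Å at the product end of the path. On this length: the blind forecast of 1.75 Å for N9-C3 at the transition state came out 0.10 Å too short, which counts as a hit.

A convention for what comes next: the bond orders are of Wiberg's kind, in the IAO basis and the charges are IAO charges, at B3LYP-D3(BJ)/def2-SVP. The calculation gives a bond order of 0.56 for N9-C3 at the transition state, and N9-C3 has made 65% of its change in bond order. The two ring bonds at N5 come out with a bond order of 1.31 for C8-N5 and a bond order of 1.30 for C3-N5. As for the course of the path, along the path the bonds change in one stage. On the position of the saddle point: the blind forecast that the transition state would be late holds: the transition state is late.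

Energies now, with the convention: barriers are counted from the minimum at the reactant end of the path; unless something else is named they are given in electronic energy, in the gas phase, at ωB97M-V/def2-TZVP//B3LYP-D3(BJ)/def2-SVP. For the two ends of the path the calculation gives a 37.2 kcal/mol reaction energy in electronic energy between the minima at the two ends of the path at ωB97M-V/def2-TZVP//B3LYP-D3(BJ)/def2-SVP in the gas phase. For the climb to the saddle point it gives a barrier of 46.6 kcal/mol in electronic energy above the minimum at the reactant end of the path at ωB97M-V/def2-TZVP//B3LYP-D3(BJ)/def2-SVP in the gas phase. On the barrier: the blind forecast of 38.0 kcal/mol for the barrier in electronic energy above the minimum at the reactant end of the path at ωB97M-V/def2-TZVP//B3LYP-D3(BJ)/def2-SVP in the gas phase came out 8.6 kcal/mol too low.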